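The forecaster could see the structures, the bonds that change, the level and the medium, and it could see no number of the calculation. The step is drawn as `CO[C@@]1(C)C[C@@H:1]2[CH:6]=[N:9][C@@:2]1(C)[N:3]=[N:5]2>>CO[C@@]1(C)C[CH:1]=[CH:6][N:9]=[C:2]1C.[N:5]#[N:3]`.

The step drawn here, read from left to right, is a retro-Diels-Alder loss of dinitrogen from the bicyclic adduct of an azine and an alkene.

What do the structures show? C1 carries a hydrogen and is bonded to N5, C6 and the ring methylene. C2 carries a methyl group and is bonded to N3, N9 and the carbon that bears the methoxy and methyl groups. Three bridges of two atoms each link C1 and C2: the azo unit N3-N5, the C6-N9 double bond, and the methylene with its substituted neighbour. In the drawing, C2-N3 and N5-C1 break, C1-C6 and C2-N9 each rise to a double bond, and C6-N9 drops to a single bond. N3 and N5 leave as dinitrogen.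

Which of the two breaking bonds should stretch more? The forecaster reasoned that a fully substituted C2 with its incipient double bond to nitrogen would make C2-N3 the weaker bond. It expected C2-N3 to be longer than N5-C1 at the transition state. Both bonds should be clearly broken there, with the fragments still interacting.

Where on the path should the transition state lie? The forecaster reasoned that the departure of triple-bonded dinitrogen and the gain of conjugation would release a great deal of energy. It concluded that the transition state should come early and should resemble the reactant.

How hard should the climb be? The forecaster argued that the C6-N9 double bond would make the fragmentation orbitally easy. It expected a barrier beneath that of a saturated bicyclic azo compound.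

What do the energies come to? Energies are given in electronic energy at ωB97M-V/def2-TZVP//B3LYP-D3(BJ)/def2-SVP in the gas phase, unless something else is named, and a barrier is counted from the reactant at its lowest located minimum. For the step as a whole, the calculation has a -35.6 kcal/mol reaction energy in electronic energy between the separate, relaxed molecules of the two sides at ωB97M-V/def2-TZVP//B3LYP-D3(BJ)/def2-SVP in the gas phase. The climb comes out as a barrier of 9.5 kcal/mol in electronic energy above the reactant at its lowest located minimum at ωB97M-V/def2-TZVP//B3LYP-D3(BJ)/def2-SVP in the gas phase. The blind forecast of 19.0 kcal/mol for the barrier in electronic energy above the reactant at its lowest located minimum at ωB97M-V/def2-TZVP//B3LYP-D3(BJ)/def2-SVP in the gas phase was 9.5 kcal/mol too high.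

How long is C2-N3 at the saddle point? Along the path the calculation gives C2-N3 at 1.52 Å at the reactant end of the path and C2-N3 at 1.79 Å at the transition state. The forecast of 2.15 Å for C2-N3 was 0.36 Å too long.

And N5-C1? Here the path has N5-C1 at 1.52 Å at the reactant end of the path and N5-C1 at 1.84 Å at the transition state. The forecast of 2.00 Å for N5-C1 was 0.16 Å too long. Set side by side, C2-N3 at the transition state, 1.79 Å, is shorter than N5-C1, 1.84 Å.

What do the atoms at the end of the first bond carry? Bond orders are Wiberg bond orders in the IAO basis and charges are IAO charges, at B3LYP-D3(BJ)/def2-SVP. The carbon has 0.18 e on C2 at the reactant end of the path and 0.19 e on C2 at the transition state. The nitrogen has -0.10 e on N3 at the reactant end of the path and -0.06 e on N3 at the transition state.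

How far have the bonds come at the saddle point? The two that break show a C2-N3 bond order of 0.59 and an N5-C1 bond order of 0.57. Among the others, the optimised structure has a C2-N9 bond order of 1.24 and a C1-C6 bond order of 1.24. The azo unit and the old double bond stand at an N3-N5 bond order of 2.33 and a C6-N9 bond order of 1.59. C2-N3 has covered 36% of the way to its product bond order, and N5-C1 has covered 38% of the way to its product bond order. At the transition state, N5-C1 and C2-N3 are about equally far along. The path runs in one stage. The blind forecast that the transition state would be early holds: the transition state is early.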